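How do these two molecules join, and how high is the climb on the way there?

Let us start from the drawing: `O=c1o[cH:8][cH:5][cH:1][cH:4]1.COC(=O)[C:2](Br)=[CH2:7]>>COC(=O)[C@@:2]1(Br)[C@H:4]2C(=O)O[C@H:8]([CH:5]=[CH:1]2)[CH2:7]1`. In `O=c1o[cH:8][cH:5][cH:1][cH:4]1`, C8 stands next to the ring oxygen and C4 stands next to the ring carbonyl group. In `COC(=O)[C:2](Br)=[CH2:7]`, C2 carries the bromine and the ester group, while C7 is a bare methylene end. Two bonds form, C4-C2 and C8-C7. C2-C7, C1-C4 and C5-C8 drop to single bonds, and C1-C5 rises to a double bond. The ring oxygen and the carbonyl group stay in place as a bridge between C4 and C8 in `COC(=O)[C@]1(Br)C[C@H]2C=C[C@@H]1C(=O)O2`.

As drawn, from left to right, this step is a Diels-Alder reaction of a 2-pyrone with an alkene.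

Before any numbers, see what the structures alone suggested. The forecaster mistook C8 for the electron-rich end of the ring and C4 for the electron-poor one, though in this pyrone it is the other way round. It judged C7 to be the electrophilic end of the alkene. It reasoned that C2 would be slow to bond because it would become a fully substituted carbon. The forecaster concluded that C8-C7 would change before C4-C2. It expected all of this to happen in one stage with no intermediate. The forecaster pictured a central transition state with C8-C7 advanced and C4-C2 still long. It reasoned that the electron-poor alkene and the pyrone diene would decide the height of the barrier, and it expected the s-trans ester group to give up some conjugation.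

Now we can walk along the path. Energies are given in electronic energy at B3LYP-D3(BJ)/def2-SVP in the gas phase and a barrier is counted from the complex of the two partners, unless something else is named. Bond orders are Wiberg bond orders in the IAO basis.

How many stages are there? The blind forecast that the path would run in one stage holds: the path has a single stage.

Where does the transition state lie? The transition state comes at 41% of the stretch of the path in which the bonds change.

Look at C4-C2 and C8-C7 there: 41% into the stretch of the path in which the bonds change, the electronic energy at B3LYP-D3(BJ)/def2-SVP in the gas phase stands at 23.1 kcal/mol above the complex of the two partners; C4-C2 is 2.51 Å long (bond order 0.25), C8-C7 is 1.97 Å long (0.51).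

The blind forecast that the transition state would be central does not hold: at the transition state the two forming bonds stand, on average, at 39% of their change in bond order; under 40% counts as early and over 60% as late, so it is early; the per cent of the stretch measures something else, the place on the way.

For the height of the climb, the calculation gives a barrier of 26.2 kcal/mol at ωB97M-V/def2-TZVP//B3LYP-D3(BJ)/def2-SVP in the gas phase, in electronic energy, above the complex of the two partners. The path itself carries a barrier of 23.1 kcal/mol at B3LYP-D3(BJ)/def2-SVP in the gas phase, in electronic energy, above the complex of the two partners. The blind forecast of 21.0 kcal/mol for the barrier in electronic energy above the complex of the two partners at B3LYP-D3(BJ)/def2-SVP in the gas phase came out 2.1 kcal/mol too low.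

Do the two bonds change together or one after the other? The blind forecast that C8-C7 would change before C4-C2 along the path holds: along the path C8-C7 changes before C4-C2. Concretely, C8-C7 has made half of its change by 41% of the stretch of the path in which the bonds change. For the other bond, C4-C2 has made half of its change by 61% of that stretch.

Next, look again at C4-C2 and C8-C7: 99% into the stretch of the path in which the bonds change, the electronic energy at B3LYP-D3(BJ)/def2-SVP in the gas phase stands at 7.2 kcal/mol below the complex of the two partners; C4-C2 is 1.75 Å long (bond order 0.85), C8-C7 is 1.55 Å long (0.96).

From the point at 99% of that stretch the energy has 6.5 kcal/mol yet to fall to the minimum at the product end of the path. The whole step has a -13.7 kcal/mol reaction energy at B3LYP-D3(BJ)/def2-SVP in the gas phase, in electronic energy, between the minima at the two ends of the path. B3LYP-D3(BJ)/def2-SVP puts this step's reaction energy too high: on the same geometries ωB97M-V/def2-TZVP gives -20.9 kcal/mol.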